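For the bonds to make and break, take the atom labels in this reaction: `COC(=O)[N:1]=[N+:7]=[N-:9].c1cc(C[C:6]#[CH:4])co1>>COC(=O)[n:1]1[n:7][n:9][cH:4][c:6]1Cc1ccoc1`. As drawn, from left to right, this step is a 1,3-dipolar cycloaddition of an azide to an alkyne. N1-C6 and N9-C4 are the two bonds that form. Nothing is drawn as breaking outright; the change in the old bonds is one of bond order. The azide is a chain of three nitrogens, N1, N7 and N9. N1 stands at one end of that chain and carries the carbonyl carbon of a methyl ester group. N7, in the middle, has the formal positive charge. N9, at the other end, has the formal negative charge and carries no substituent. N1-N7, drawn double in the azide, becomes a ring bond of the product. The alkyne has its triple bond between C4 and C6. C4 carries a hydrogen. C6 carries a methylene group, and the other bond of that methylene goes to a carbon of a furan ring, one carbon away from the ring oxygen. C6-C4, triple in the alkyne, also becomes a ring bond. The product has a five-membered ring with the sequence N1, N7, N9, C4, C6, and C6 is bonded back to N1. The ester-bearing N1 and the methylene-bearing C6 are neighbours in that ring, and the product carries no formal charges. Every structure stays as optimised in the gas phase; a solvent model changes the energy alone; as its zero a barrier has the separated molecules; every barrier here is an electronic energy at B3LYP-D3(BJ)/def2-SVP. For this step the calculation gives a barrier of 10.8 kcal/mol in the gas phase and of 12.7 kcal/mol in a conductor-like polarizable continuum model of toluene: the change of medium shifts the barrier by +1.9 kcal/mol. Among the steps counted for the class, 486 in all, the barrier shifts by a median of +1.1 kcal/mol, in eight of ten steps by +0.6 kcal/mol to +1.7 kcal/mol; this step belongs to those counted and lies above that span. With a further step of the class in view, the estimate of the barrier in the conductor-like model of toluene is the value in the gas phase plus 1.1 kcal/mol; that estimate has a margin of 0.6 kcal/mol, the farthest that the span runs from its median; such a margin leaves the continuum model's own error aside; at 0.6 kcal/mol the margin is over half of the median's 1.1 kcal/mol: the rule says which way the barrier shifts rather than how far. Worked through for this step, 10.8 kcal/mol plus 1.1 kcal/mol equals 11.9 kcal/mol, and the calculation in the conductor-like model of toluene has 12.7 kcal/mol, a distance of 0.8 kcal/mol, outside the margin; with nothing added the gap would be 1.9 kcal/mol. On the same geometries the more reliable ωB97M-V/def2-TZVP gives this step a gas-phase barrier of 18.5 kcal/mol.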